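`[H]/N=[CH:4]\[CH2:8][CH:3]=[O:7]`

Three bonds have to break and one has to form in this step: C3-H3 breaks, C4-H4 breaks, C8-C3 breaks, and H4-H3 forms. The starting molecule `[H]/N=[CH:4]\[CH2:8][CH:3]=[O:7]` carries an imine carbon C4 and an aldehyde carbon C3, both attached to the methylene carbon C8. Each of the two end carbons bears one hydrogen, H4 on C4 and H3 on C3. When these two hydrogens join, they leave as `[H][H]`. Cutting C8-C3 then releases the carbonyl unit as `[C-:3]#[O+:7]`, and what remains of the chain is `[CH2:8]=[C:4]=N`, in which C8-C4 rises to a double bond. One molecule thus becomes three fragments in the same step. At the saddle point, five of the six named atoms form a ring, namely H4, C4, C8, C3 and H3; O7 lies outside that ring, and the bond C3-O7 is among those that change.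

The saddle point and the minima on both sides of it were optimised at B3LYP-D3(BJ)/def2-SVP in the gas phase, and every other level is a single point on those geometries. How high is the barrier of such a fragmentation, and how does the number depend on the level chosen? A convention is needed to begin with: barriers are counted from the minimum at the reactant end of the path; unless something else is named they are given in electronic energy, in the gas phase, at B3LYP-D3(BJ)/def2-SVP. For the geometry's own level the calculation finds a barrier in electronic energy above the minimum at the reactant end of the path at B3LYP-D3(BJ)/def2-SVP in the gas phase that comes to 82.9 kcal/mol. The products are reached with a 40.8 kcal/mol reaction energy in electronic energy between the minima at the two ends of the path at B3LYP-D3(BJ)/def2-SVP in the gas phase.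

What does the dispersion term contribute at this saddle point? Leaving the term out yields a barrier in electronic energy above the minimum at the reactant end of the path at B3LYP/def2-SVP//B3LYP-D3(BJ)/def2-SVP in the gas phase that comes to 83.9 kcal/mol, and at B3LYP-D3(BJ)/def2-SVP, in electronic energy, the D3(BJ) dispersion term moves the barrier, counted from the minimum at the reactant end of the path, by 1.0 kcal/mol, which counts as about the same. The accompanying result for the products is a 39.4 kcal/mol reaction energy in electronic energy between the minima at the two ends of the path at B3LYP/def2-SVP//B3LYP-D3(BJ)/def2-SVP in the gas phase.

Next come the two levels with the triple-zeta basis set. The single points at one of them yield a barrier in electronic energy above the minimum at the reactant end of the path at M06-2X/def2-TZVP//B3LYP-D3(BJ)/def2-SVP in the gas phase that comes to 86.6 kcal/mol. As for the shift, set against B3LYP-D3(BJ)/def2-SVP, M06-2X/def2-TZVP//B3LYP-D3(BJ)/def2-SVP raises the barrier, counted from the minimum at the reactant end of the path, by 3.7 kcal/mol, both in electronic energy in the gas phase. The two ends of the path are separated there by a 34.9 kcal/mol reaction energy in electronic energy between the minima at the two ends of the path at M06-2X/def2-TZVP//B3LYP-D3(BJ)/def2-SVP in the gas phase.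

The remaining level returns a barrier in electronic energy above the minimum at the reactant end of the path at ωB97M-V/def2-TZVP//B3LYP-D3(BJ)/def2-SVP in the gas phase that comes to 87.5 kcal/mol. Its products lie at a 35.7 kcal/mol reaction energy in electronic energy between the minima at the two ends of the path at ωB97M-V/def2-TZVP//B3LYP-D3(BJ)/def2-SVP in the gas phase. As for its shift, set against B3LYP-D3(BJ)/def2-SVP, ωB97M-V/def2-TZVP//B3LYP-D3(BJ)/def2-SVP raises the barrier, counted from the minimum at the reactant end of the path, by 4.6 kcal/mol, both in electronic energy in the gas phase.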